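The forecaster could see the drawn structures, the list of bonds that change, and the method and medium to be used; it could see no energy, no length and no bond order. The reactant is `C#C[CH2:2][NH:6][CH:9]=O`, and the product side holds `[H]/[N:6]=[CH:2]/C#C` and `O=[CH2:9]`. As drawn, H2 sits on C2, which bears the alkyne group and is bonded to N6, and N6 carries the formyl carbon C9. Between the two sides C2-H2 breaks, C9-H2 forms and C9-N6 breaks. The reacting atoms H2, C2, N6 and C9 form a ring of four atoms at the transition state.

The forecaster reasoned that a hydrogen shift in so small a ring would be intrinsically costly. It reasoned that the hydrogen would have to sit between the two carbons at an acute angle, and that the stabilisation of the amide group would be given up. The alkyne group was expected to ease the loss of H2 from C2 only slightly. The formyl oxygen was thought to help C9 accept the hydrogen, while the forecaster judged that the same oxygen belonged to the amide stabilisation to be sacrificed. A high barrier was therefore expected. The forecaster argued that the transition state should look like the products. It pictured C2-H2 as well stretched there, and it expected C9-N6 to be almost gone.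

The energies at B97-D3/def2-mSVP are electronic energies with zero-point energy in the gas phase, each side as the set optimised it, the molecules of a side together as one complex: the energies and the saddle point come from the data set of Grambow, Pattanaik and Green, which checked that the motion of the imaginary mode fits the bonds that change and reports no path followed down from the saddle point. Ours, at B3LYP-D3(BJ)/def2-SVP on the set's geometries, are the bond orders (Wiberg, IAO basis), the IAO charges and any energy named at that level.

The geometry comes before the energies. For the bond from which the hydrogen departs, the optimised structures have C2-H2 at 1.10 Å in the reactant and C2-H2 at 1.69 Å at the transition state. On this distance, the forecast of 1.45 Å for C2-H2 came out 0.24 Å too short. The partner bond to the same hydrogen can be set beside it: C2-H2 at the transition state, 1.69 Å, is longer than C9-H2, 1.31 Å. The amide bond is the next to ask about. The calculation places C9-N6 at 1.37 Å in the reactant and C9-N6 at 1.61 Å at the transition state. The forecast of 1.95 Å for C9-N6 came out 0.34 Å too long.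

The bond orders describe the same saddle point in another currency. They show that the bond order of C2-H2 at the transition state, 0.27, is smaller than that of C9-N6, 0.75. The bond between N6 and C2 has an N6-C2 bond order of 1.20 at the transition state. Expressed as shares of each bond's change, C2-H2 stands at 71% of its change in bond order, and C9-N6 stands at 41% of its change in bond order. For the forming bond, C9-H2 stands at 60% of its change in bond order. Over the set, on average the three forming and breaking bonds stand at 57% of their change in bond order. As to where the saddle point lies between the two sides: the blind forecast that the transition state would be late does not hold: the transition state is central.

The vibrational analysis of the saddle point returns a single imaginary frequency of 1065i cm-1. What remains is the energy profile. The fragmentation comes with a 32.6 kcal/mol reaction energy. The back reaction has a 43.8 kcal/mol reverse barrier above the products' complex. In the forward direction the computed profile shows a 76.4 kcal/mol barrier above the reactant. For this height, the blind forecast of 72.0 kcal/mol for the barrier came out 4.4 kcal/mol too low.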